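The forecaster's first thought on seeing the structures: it pictured a four-centre exchange done in one stroke, with nothing from outside to help. I keep that in mind and read the structures myself.

I have two reactants, `C[C:4](=O)[OH:8]` and `C#C[CH2:3]C`. I have two products, `C#C[CH:3](C)[C:4](C)=O` and `[OH2:8]`. C3 carries H3, a methyl group and the ethynyl group. C4 is the carbonyl carbon of the acid and carries a methyl group and the hydroxyl oxygen O8. Four bonds change. C3-C4 forms. H3-O8 forms. C3-H3 breaks. C4-O8 breaks. The four reacting atoms make a ring of four atoms at the transition state. Water is the second product.

Now the forecast, step by step. The forecaster reasoned that a four-membered ring would force the hydrogen to shift between carbon and oxygen at an acute angle. It reasoned that the carbonyl carbon of a carboxylic acid should be a weak target for attack, since the hydroxyl oxygen was thought to donate into the carbonyl group. It thought the alkyne next to C3 should help by making the hydrogen on that carbon easier to give up. From all this the forecaster expected a costly step. The forecaster judged the trade of bonds to be close to even in energy, so it expected a transition state in the middle. It expected C4-O8 to be stretched beyond a normal single bond. It expected H3-O8 to be short at the saddle, since the forecaster thought that hydrogen transfers should be advanced there.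

I turn to the calculation, geometry first. The saddle point shows lengths of 2.60 Å for C3-C4 and 1.09 Å for H3-O8 and 1.62 Å for C3-H3 and 2.08 Å for C4-O8 at the transition state.

Lengths alone are one view. I want bond orders next. A word on definitions: charges are IAO charges and bond orders are Wiberg bond orders in the IAO basis, at B3LYP-D3(BJ)/def2-SVP on the data set's geometries. The two forming bonds come up for me now: the bond order of C3-C4 at the transition state, 0.13, is smaller than that of H3-O8, 0.59. The two breaking bonds are next: the bond order of C3-H3 at the transition state, 0.29, and that of C4-O8, 0.28, are about the same.

How far has each bond come? On the hydrogen and its two partners: C3-H3 has made 69% of its change in bond order at the transition state, and H3-O8 has made 66% of its change in bond order. The calculation adds a comparison: at the transition state, C3-H3 and H3-O8 are about equally far along. On the two bonds at the carbonyl carbon: C4-O8 has made 74% of its change in bond order at the transition state, and C3-C4 has made 15% of its change in bond order. I note what the calculation says of that pair: at the transition state, C3-C4 is less advanced than C4-O8. Over the whole ring, on average the four forming and breaking bonds stand at 56% of their change in bond order at the transition state.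

What do the charges look like in the ring? The calculation puts -0.27 e on C3 and 0.44 e on C4. On the departing water fragment it gives -0.64 e on O8 and 0.29 e on H3.

Now I need energies, and a convention comes with them: what follows is electronic energy at B3LYP-D3/TZVP in the gas phase wherever nothing else is named, with each barrier counted from the separate reactants, each as the data set optimised it on its own. The RGD1 data set reports no path followed from this saddle point at a DFT level; it assigned the saddle point to this reaction with a trained classifier; the energies, at B3LYP-D3/TZVP, are the set's own, and the bond orders and charges are ours, at B3LYP-D3(BJ)/def2-SVP on the set's geometries.

How high is the climb? The calculation gives an 87.4 kcal/mol barrier in electronic energy at B3LYP-D3/TZVP in the gas phase (above the separate reactants, each as the data set optimised it on its own). How do the two sides compare? The calculation gives a reaction energy in electronic energy at B3LYP-D3/TZVP in the gas phase (between the molecules of the two sides, each as the data set optimised it on its own) that comes to 8.0 kcal/mol. At this level, the calculation puts the reaction further uphill than the near-even trade that was forecast. For the way back it gives a reverse barrier of 79.4 kcal/mol in electronic energy at B3LYP-D3/TZVP in the gas phase (above the separate products, each as the data set optimised it on its own).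

I go through the verdicts one at a time. On the height of the barrier: the blind forecast of 66.0 kcal/mol for the barrier in electronic energy at B3LYP-D3/TZVP in the gas phase (above the separate reactants, each as the data set optimised it on its own) lies 21.4 kcal/mol under the calculated value. On the place of the transition state: the blind forecast that the transition state would be central holds: this is a central transition state. On the bond between hydrogen and oxygen: the blind forecast of 1.25 Å for H3-O8 at the transition state is 0.16 Å longer than the calculated value. On the bond between the carbonyl carbon and the hydroxyl oxygen: the forecast of 1.95 Å for C4-O8 is 0.13 Å shorter than the calculated value and counts as a hit.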